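I begin with what is drawn. The isopropenyl member is `C=C(C)[N:3]=[C:4]=N.[H][H]>>[H]/N=[CH:4]/[NH:3]C(=C)C`. The 3-methylbut-2-en-2-yl member is `CC(C)=C(C)[N:3]=[C:4]=N.[H][H]>>[H]/N=[CH:4]/[NH:3]C(C)=C(C)C`. In both, a molecule of dihydrogen meets a cumulated chain of nitrogen, carbon and nitrogen. C4 is the middle carbon of that chain. N3 is one of its two nitrogens, and N3 bears the alkenyl group. The other nitrogen bears a hydrogen.

I list the bonds. C4-Ha forms. N3-Hb forms. Hb-Ha breaks. N3-C4 drops to a single bond. The reacting atoms make a ring of four atoms at the transition state.

What is changed? Only the group on N3. It sits directly on an atom that receives a new bond, and one atom away from C4. The alkene carbon attached to N3 carries a methyl group in both members. The outer alkene carbon carries two hydrogens in one member and two methyl groups in the other.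

Now the expectation from the structures alone. The forecaster reasoned that the barrier would respond to how readily N3 takes up Hb and to how electrophilic C4 remains. It thought that the isopropenyl group would draw the lone pair of N3 into its double bond. The forecaster argued that the extra methyl groups would make the alkene a poorer taker of that lone pair and would twist it away from the nitrogen. N3 should then be the better base in the 3-methylbut-2-en-2-yl member. The forecaster expected that member to have the lower barrier, and it expected only a small gap.

I need energies, and their convention comes with them: the level is B3LYP-D3/TZVP in the gas phase and the energies are given in electronic energy, unless something else is named; a barrier is counted from the separate reactants, each as the data set optimised it on its own. The energies are the RGD1 data set's own, at B3LYP-D3/TZVP; the set assigned each saddle point to its reaction with a trained classifier and reports no path followed from any of them at a DFT level; bond orders and charges are ours, at B3LYP-D3(BJ)/def2-SVP on the data set's geometries. On which member lies below the other: the blind forecast that the 3-methylbut-2-en-2-yl member would have the lower barrier does not hold: the barrier in electronic energy at B3LYP-D3/TZVP in the gas phase (above the separate reactants, each as the data set optimised it on its own) for the 3-methylbut-2-en-2-yl member, 65.7 kcal/mol, is higher than that for the isopropenyl member, 62.9 kcal/mol. As for the size of the gap, the blind forecast of 1.2 kcal/mol for the gap by which the 3-methylbut-2-en-2-yl member would lie below the other, both barriers taken in electronic energy at B3LYP-D3/TZVP in the gas phase (above the separate reactants, each as the data set optimised it on its own), came out 4.0 kcal/mol too large. Stated from one member to the other, the barrier in electronic energy at B3LYP-D3/TZVP in the gas phase (above the separate reactants, each as the data set optimised it on its own) of the isopropenyl member lies 2.8 kcal/mol below that of the 3-methylbut-2-en-2-yl member.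

I turn to the two saddle points. A word on terms: by bond order is meant the Wiberg bond order in the IAO basis, at B3LYP-D3(BJ)/def2-SVP on the data set's geometries. The group stands on N3. I ask about N3-Hb and the bond that gives up Hb. For the one member, at the transition state of the isopropenyl member, N3-Hb is less advanced than Hb-Ha. For the other, at the transition state of the 3-methylbut-2-en-2-yl member, Hb-Ha is further along than N3-Hb. Next I set the two new bonds side by side: C4-Ha and N3-Hb are about equally far along at the transition state of the isopropenyl member, and at the transition state of the 3-methylbut-2-en-2-yl member, N3-Hb and C4-Ha are about equally far along.

Then the lengths. One optimised structure has C4-Ha at 1.53 Å and N3-Hb at 1.38 Å and Hb-Ha at 1.00 Å at the transition state of the isopropenyl member. Its counterpart has C4-Ha at 1.56 Å and N3-Hb at 1.35 Å and Hb-Ha at 1.02 Å at the transition state of the 3-methylbut-2-en-2-yl member. Side by side, the two members are about the same in the N3-Hb distance, the Hb-Ha distance, the share of its change in bond order that C4-Ha has made, the share of its change in bond order that N3-Hb has made and the share of its change in bond order that Hb-Ha has made, all at the transition state. On position, the transition state is central in both members.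

What remains is the product side: the reaction energy in electronic energy at B3LYP-D3/TZVP in the gas phase (between the molecules of the two sides, each as the data set optimised it on its own) for the 3-methylbut-2-en-2-yl member, -25.7 kcal/mol, is higher than that for the isopropenyl member, -27.9 kcal/mol.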